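`[H]/N=C(\N)[C:4](=O)[NH:8]/[CH:5]=[CH:6]/C`

Four atoms, C4, N8, C5 and C6, form the ring in which the bonds change at the saddle point. In the reactant `[H]/N=C(\N)[C:4](=O)[NH:8]/[CH:5]=[CH:6]/C` the carbonyl carbon C4 is bonded to the nitrogen N8, which carries one hydrogen and is joined to C5; C5 is drawn with a double bond to C6, and C6 bears a methyl group. In the product `[H]/N=C(\N)[C:4](=O)[CH:6](C)/[CH:5]=[N:8]/[H]` the acyl group stands on C6. The step is thus a shift of the acyl carbon from nitrogen to carbon across the three-atom unit N8, C5, C6. The bond C4-C6 forms and the bond N8-C4 breaks. Within the same step, N8-C5 rises to a double bond and C5-C6 drops to a single bond, so that an imine with its hydrogen on N8 is left beside the new ketone. The amidine group on C4 is drawn alike on both sides of the reaction.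

The saddle point and the minima on both sides were optimised at B3LYP-D3(BJ)/def2-SVP in the gas phase; each further level is a single point on those geometries. How high is the barrier of this acyl shift, and how far does its value depend on the level named with it? The convention comes before any energy: barriers are counted from the minimum at the reactant end of the path; unless something else is named they are given in electronic energy, in the gas phase, at B3LYP-D3(BJ)/def2-SVP.

The shifts are taken in the order of the levels. For the first of the two single-point levels, in electronic energy in the gas phase, the change from B3LYP-D3(BJ)/def2-SVP to M06-2X/def2-TZVP//B3LYP-D3(BJ)/def2-SVP moves the barrier, counted from the minimum at the reactant end of the path, by 0.8 kcal/mol, which counts as about the same. For the second, in electronic energy in the gas phase, the change from B3LYP-D3(BJ)/def2-SVP to ωB97M-V/def2-TZVP//B3LYP-D3(BJ)/def2-SVP lowers the barrier, counted from the minimum at the reactant end of the path, by 2.7 kcal/mol.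

The barriers themselves stand in the same order: on the geometries optimised at B3LYP-D3(BJ)/def2-SVP, the saddle point's and those of the minima on both sides, the barrier in electronic energy above the minimum at the reactant end of the path in the gas phase comes to 66.7 kcal/mol at B3LYP-D3(BJ)/def2-SVP, 65.9 kcal/mol at M06-2X/def2-TZVP and 64.0 kcal/mol at ωB97M-V/def2-TZVP.

What does the acyl shift cost or return between its two minima? The geometry's own level yields a 19.6 kcal/mol reaction energy in electronic energy between the minima at the two ends of the path at B3LYP-D3(BJ)/def2-SVP in the gas phase. The next level in the order has a 16.5 kcal/mol reaction energy in electronic energy between the minima at the two ends of the path at M06-2X/def2-TZVP//B3LYP-D3(BJ)/def2-SVP in the gas phase. The remaining level has a 14.4 kcal/mol reaction energy in electronic energy between the minima at the two ends of the path at ωB97M-V/def2-TZVP//B3LYP-D3(BJ)/def2-SVP in the gas phase.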